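Take the bonds that have to be made and broken in `COC[C:3]#[N+:7][N-:6]/[CH:1]=[N:4]/C>>COC[c:3]1[n:4](C)[cH:1][n:6][n:7]1`. The new one is C3-N4, and no bond is broken outright. As drawn, from left to right, this step is a ring closure of an N-imidoyl nitrile imine to a 4H-1,2,4-triazole.

Now read the left side atom by atom, and sketch it as you go. Put your finger on C3: it carries the methoxymethyl group and a triple bond to N7. N7 bears the formal plus charge, and its neighbour N6 bears the formal minus charge. Move on to C1, which is joined to N6, carries one hydrogen and has a double bond to N4. N4 carries the methyl group. What you have drawn is an open chain of five atoms, C3, N7, N6, C1 and N4, and C3 and N4 are its two ends. Join those two atoms and a five-membered ring closes, made up of C3, N4, C1, N6 and N7. On the right side, C3 still carries the methoxymethyl group, N4 the methyl group and C1 its hydrogen, and no formal charge is drawn.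

Two conventions before we go along the path. Charges are IAO charges and bond orders are Wiberg bond orders in the IAO basis. In the drawings, C1-N4 drops to a single bond, C3-N7 drops to a double bond and N6-C1 rises to a double bond. Unless something else is named, an energy here is an electronic energy at B3LYP-D3(BJ)/def2-SVP in the gas phase, and a barrier is counted from the minimum at the reactant end of the path.

Where does the transition state lie? The transition state comes at 16% of the stretch of the path in which the bonds change. How high is it? The calculation gives a barrier in electronic energy above the minimum at the reactant end of the path at B3LYP-D3(BJ)/def2-SVP in the gas phase that comes to 6.8 kcal/mol. Right beside it stands a barrier in electronic energy above the minimum at the reactant end of the path at ωB97M-V/def2-TZVP//B3LYP-D3(BJ)/def2-SVP in the gas phase that comes to 4.3 kcal/mol. How far has the bond change come at that saddle point? Judged by how far the bond change has come at the transition state, 12% (under 40% early, over 60% late), the transition state is early; the per cent of the stretch says where it lies on the way, which is another measure. The path has a single stage.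

Now keep your eye on the two ends of the chain. How far apart are C3 and N4 at the middle of the stretch? 50% into the stretch of the path in which the bonds change, the electronic energy at B3LYP-D3(BJ)/def2-SVP in the gas phase stands at 0.8 kcal/mol above the minimum at the reactant end of the path; C3-N4 is 2.05 Å long (bond order 0.54). And how far apart are C3 and N4 close to the end of that stretch? 97% into that stretch the energy stands at -34.7 kcal/mol; C3-N4 is 1.49 Å long (bond order 1.11).

The point at 97% of that stretch is not the path's end: its energy stands 15.9 kcal/mol above the minimum at the product end of the path. For the step as a whole, the calculation finds a reaction energy in electronic energy between the minima at the two ends of the path at B3LYP-D3(BJ)/def2-SVP in the gas phase that comes to -50.6 kcal/mol. On the same geometries the more reliable ωB97M-V/def2-TZVP gives this step a reaction energy of -59.7 kcal/mol.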